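Start with me at the reactant end of the path, with the two partners as drawn: `CC(C)/[CH:9]=[S+:7]/[O-:5].C[C:1](c1ncco1)=[CH2:3]>>CC(C)[C@H:9]1[S:7][O:5][C@:1](C)(c2ncco2)[CH2:3]1`. The step drawn here, read from left to right, is a 1,3-dipolar cycloaddition of a sulfine (a thiocarbonyl oxide) to an alkene.

Take the left-hand partner. C9 carries an isopropyl group and one hydrogen, and it is double-bonded to S7. S7 carries a formal plus charge, and O5, bonded to S7, carries a formal minus charge. So C9, S7 and O5 form a chain of three atoms, and the two ends of that chain are the atoms that take up new bonds. Now the right-hand partner. C1 carries a methyl group and an oxazole ring, joined through the ring carbon that stands between the ring nitrogen and the ring oxygen. C1 is double-bonded to C3, and C3 is a methylene end.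

Compare the two sides of the arrow and you can count what must happen. Two bonds form: C9-C3 and O5-C1. C9-S7 drops to a single bond, and so does C3-C1. The formal charges on S7 and O5 are gone on the right. What you get is a five-membered ring running C9, S7, O5, C1, C3 and back to C9, with the isopropyl group on C9 and both the methyl group and the oxazole ring on C1.

The drawing leaves three questions open. Where along the path does the transition state lie? How high is it? And do C9-C3 and O5-C1 change together or one after the other?

Let us fix our terms. The level is B3LYP-D3(BJ)/def2-SVP in the gas phase and the energies are given in electronic energy, unless something else is named; a barrier is counted from the complex of the two partners. Likewise, the bond orders are of Wiberg's kind, in the IAO basis and the charges are IAO charges.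

The atoms to watch are the two pairs that must join, C9 with C3 and O5 with C1. In the calculation, at 3% of the stretch of the path in which the bonds change the electronic energy at B3LYP-D3(BJ)/def2-SVP in the gas phase is 7.2 kcal/mol above the complex of the two partners, with C9-C3 at 2.60 Å (bond order 0.08), O5-C1 at 2.76 Å (0.04).

Where is the top of the climb? The transition state lies at 35% of the stretch of the path in which the bonds change. How would you grade that position? Judged by how far the bond changes have come, the transition state is early. The path followed here is the endo one, and at the transition state the reacting atoms form a ring of five atoms. Endo and exo go by the alkene's methyl group here, and not by its aryl group. How high is the summit? The climb comes out as a barrier of 13.1 kcal/mol in electronic energy above the complex of the two partners at B3LYP-D3(BJ)/def2-SVP in the gas phase. Beside it stands a barrier of 21.0 kcal/mol in electronic energy above the complex of the two partners at ωB97M-V/def2-TZVP//B3LYP-D3(BJ)/def2-SVP in the gas phase. Does anything interrupt the path? The path has a single stage.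

Now to the two new bonds. Which of them has come further at the transition state? C9-C3 is further along than O5-C1 at the transition state. And over the whole stretch? Along the path C9-C3 changes before O5-C1. To put places on that, C9-C3 reaches half of its change at 37% of the stretch of the path in which the bonds change, and O5-C1 reaches half of its change at 69% of that stretch.

Take one more look at those two bonds beyond the summit. In the computed path, at 50% of the stretch of the path in which the bonds change the electronic energy at B3LYP-D3(BJ)/def2-SVP in the gas phase is 8.4 kcal/mol above the complex of the two partners, with C9-C3 at 1.80 Å (bond order 0.76), O5-C1 at 2.38 Å (0.30). The point at 50% of that stretch is not the path's end: its energy stands 41.2 kcal/mol above the minimum at the product end of the path. The calculation gives a reaction energy in electronic energy between the minima at the two ends of the path at B3LYP-D3(BJ)/def2-SVP in the gas phase that comes to -32.8 kcal/mol. A basis as small as def2-SVP describes oxidised sulfur poorly. With the geometries unchanged, a better level, ωB97M-V/def2-TZVP, gives this step a reaction energy of -29.8 kcal/mol.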